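`C[n:1]1[n:7][n:4][c:6](-c2ccc(OC(F)(F)F)o2)[n:8]1`

A methyl group sits on N1 of `C[n:1]1[n:7][n:4][c:6](-c2ccc(OC(F)(F)F)o2)[n:8]1`, and a furan ring sits on C6, joined through a ring carbon next to the furan oxygen. The other carbon next to that oxygen bears a trifluoromethoxy group. The reaction as drawn is `C[n:1]1[n:7][n:4][c:6](-c2ccc(OC(F)(F)F)o2)[n:8]1>>C[N-:1][N+:8]#[C:6]c1ccc(OC(F)(F)F)o1.[N:7]#[N:4]`. The step drawn here, read from left to right, is a loss of dinitrogen from a 2-substituted tetrazole to a nitrile imine. The tetrazole ring of the reactant has five atoms: four nitrogens and one carbon. N1 stands between N7 and N8, and C6 stands between N4 and N8, which leaves N7 and N4 as a bonded pair on one side of the ring. N7, N4 and N8 carry no substituent. Two bonds break, C6-N4 and N1-N7. These two breaks open the ring and release the N7 and N4 pair as `[N:7]#[N:4]`, a molecule of two atoms in which N7-N4 is drawn as a triple bond. Neither product contains a bond between atoms that were unbonded in the reactant. The other product, `C[N-:1][N+:8]#[C:6]c1ccc(OC(F)(F)F)o1`, is an open chain: the methyl group on N1, N1 bonded to N8, N8 bonded to C6, and C6 bonded to the furan ring. In this chain C6-N8 is drawn as a triple bond. N1 bears a formal negative charge and N8 a formal positive charge, and the chain as a whole is neutral, as is the reactant. A reaction energy is the difference between the separate, relaxed molecules of the two sides; the comparison is of electronic energies in the gas phase; both levels are run on one set of geometries, from B3LYP-D3(BJ)/def2-SVP. The reaction energy of this step is 24.1 kcal/mol at B3LYP-D3(BJ)/def2-SVP, 17.0 kcal/mol at B3LYP-D3(BJ)/def2-TZVP; the shift is -7.1 kcal/mol. In this class, with 274 steps counted, the median shift is -7.1 kcal/mol and eight of ten fall between -7.6 kcal/mol and -6.4 kcal/mol; among those counted, this step lies inside that span. For a further step of this class, the estimate of the reaction energy at B3LYP-D3(BJ)/def2-TZVP is the value at B3LYP-D3(BJ)/def2-SVP less 7.1 kcal/mol, with a margin of 0.7 kcal/mol, as far as that span reaches from the median; that margin is on the change of level alone. Worked on this step, 24.1 kcal/mol less 7.1 kcal/mol makes 17.0 kcal/mol: the value at B3LYP-D3(BJ)/def2-TZVP, to the tenth.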